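The forecaster saw two drawn structures, the list of bonds that change, and the name of the method. It saw no geometry, no energy, no charge. The ether `CON(C)C#N` carries a methoxy group, a methyl group and a cyano group on one nitrogen atom. In `C[N+](C)([O-])C#N` the same nitrogen atom bears two methyl groups, the cyano group and an oxygen atom that has only this one neighbour, with a formal positive charge on nitrogen and a formal negative charge on oxygen. With labels the step is `C[N:9](C#N)[O:4][CH3:7]>>C[N+:9](C#N)([O-:4])[CH3:7]`.

What has to happen can be read off these drawings. C7-O4 breaks. C7-N9 forms. O4 and N9 are bonded to each other on both sides of the arrow, so the methyl carbon moves from one atom to its direct neighbour.

How did the forecaster picture the passage? It pictured C7 bridging O4 and N9 in a triangular arrangement, as a partly cationic and nearly flat methyl unit. The forecaster reasoned that a methyl group has no orbitals of its own to bind both partners at once. A costly crossing was therefore expected.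

What did it make of the substituents? The forecaster argued that the cyano group would pull the lone pair of N9 toward itself, so that N9 should be a poor nucleophile toward the incoming carbon. It thought that N9 would also be a poor bearer of the positive charge drawn in the product. These points were expected to push the barrier up further.

Where along the path should the saddle point lie? The forecaster judged that a product with separated charges, without any surroundings to support them, should be the costlier end of the path. It concluded that the transition state would be late. The new bond to nitrogen was expected to be already fairly short, while the old bond to oxygen should be stretched further than that.

Now the geometry of the optimised saddle point. It is a true one, with a single imaginary frequency of 887i cm-1, and the path runs in one stage. The bond to nitrogen is considered at two places: the structures show C7-N9 measuring 1.81 Å at the transition state and C7-N9 measuring 1.51 Å at the product end of the path. For this distance, the blind forecast of 1.90 Å for C7-N9 at the transition state is 0.09 Å longer than the calculated value and counts as a hit.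

The bond to oxygen is treated the same way. The calculation has C7-O4 measuring 1.42 Å at the reactant end of the path and C7-O4 measuring 1.93 Å at the transition state. The forecast of 1.98 Å for C7-O4 is 0.05 Å longer than the calculated value and counts as a hit.

How high is the crossing? One convention applies here: energies are given in electronic energy at ωB97M-V/def2-TZVP//B3LYP-D3(BJ)/def2-SVP in the gas phase, unless something else is named, and a barrier is counted from the minimum at the reactant end of the path. The climb from the ether to the saddle point comes out as a 77.6 kcal/mol barrier in electronic energy above the minimum at the reactant end of the path at ωB97M-V/def2-TZVP//B3LYP-D3(BJ)/def2-SVP in the gas phase. On the height of this climb, the blind forecast of 55.0 kcal/mol for the barrier in electronic energy above the minimum at the reactant end of the path at ωB97M-V/def2-TZVP//B3LYP-D3(BJ)/def2-SVP in the gas phase lies 22.6 kcal/mol under the calculated value. The two ends of the path are set apart by a reaction energy in electronic energy between the minima at the two ends of the path at ωB97M-V/def2-TZVP//B3LYP-D3(BJ)/def2-SVP in the gas phase that comes to 26.6 kcal/mol.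

How far have the two bonds come at the top? A second convention is needed: charges are IAO charges and bond orders are Wiberg bond orders in the IAO basis, at B3LYP-D3(BJ)/def2-SVP. The saddle point has C7-N9 with a bond order of 0.48 at the transition state and C7-O4 with a bond order of 0.37. Counted as progress, C7-N9 has made 53% of its change in bond order, and C7-O4 has made 67% of its change in bond order. In the mean, the two forming and breaking bonds have made 60% of their change in bond order on average. Regarding the position of the saddle point, the blind forecast that the transition state would be late does not hold: this is a central transition state.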